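How close can a forecast made from the structures alone come to the calculation for this step?

Let us begin with what the forecaster could see, and what stayed hidden. It had the structures, the bonds that change, the level, the medium and the questions to answer, and it had none of the calculation's numbers. Here is the step as drawn: `C1CCC([C:9]#[C:7][CH2:5][S:6][CH:8]=[CH2:3])C1>>C1CCC([C:9]([CH2:3][CH:8]=[S:6])=[C:7]=[CH2:5])C1`. The step drawn here, read from left to right, is a propargyl Claisen-type [3,3]-sigmatropic rearrangement to an allene.

Read the left side slowly. S6 sits between the methylene carbon C5 and the vinyl carbon C8, and the far end of that vinyl group is the terminal carbon C3. C5 is joined to C7, and C7 is triple-bonded to C9, which carries the cyclopentyl ring. Now compare the right side. C3-C9 forms and S6-C5 breaks. C8-S6 rises to a double bond and C3-C8 drops to a single bond. C5-C7 rises to a double bond and C7-C9 drops to a double bond, so an allene runs through C5, C7 and C9.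

The forecaster reasoned that sulfur was the main lever in this step. It reasoned that the single bond from S6 to C5 would be long and comparatively weak, and that it would stretch readily. The forecaster judged that a poor carbon-sulfur double bond and an allene in the product should leave the step close to thermoneutral. The forecaster concluded that the transition state should be central, with both partial bonds stretched. The forecaster expected the forming C3-C9 distance to be typical of the carbon-carbon end of such a shift. The breaking S6-C5 bond should stretch well beyond its normal single-bond length, since sulfur should tolerate long partial bonds. The forecaster reasoned that the barrier would balance the weak carbon-sulfur bond against the cost of bending the alkyne toward an allene.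

Now to the calculation. The saddle point carries a single imaginary frequency of 406i cm-1, and the path runs in one stage. C3-C9 makes up 69% of the stretching of the two forming and breaking bonds in the imaginary mode, and S6-C5 makes up 31% of the stretching of the two forming and breaking bonds in the imaginary mode.

Take the bond to sulfur next. The optimised reactant has S6-C5 measuring 1.85 Å at the reactant end of the path, and the saddle point has S6-C5 measuring 2.31 Å at the transition state. The forecast of 2.40 Å for S6-C5 turned out 0.09 Å too long, which counts as a hit.

At the other end of the ring, the product has C3-C9 measuring 1.52 Å at the product end of the path, and the saddle point has C3-C9 measuring 2.09 Å at the transition state. The forecast of 2.30 Å for C3-C9 turned out 0.21 Å too long.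

Then comes the height of the climb. One convention applies here: unless the sentence names something else, read every energy as electronic energy at ωB97M-V/def2-TZVP on geometries from B3LYP-D3(BJ)/def2-SVP in the gas phase and every barrier as measured from the minimum at the reactant end of the path. For this step the calculation arrives at a 28.1 kcal/mol barrier above the minimum at the reactant end of the path, in electronic energy at ωB97M-V/def2-TZVP//B3LYP-D3(BJ)/def2-SVP in the gas phase. The blind forecast of 26.0 kcal/mol for the barrier in electronic energy above the minimum at the reactant end of the path at ωB97M-V/def2-TZVP//B3LYP-D3(BJ)/def2-SVP in the gas phase turned out 2.1 kcal/mol too low.

The last part of the answer rests on a second convention: bond orders are Wiberg bond orders in the IAO basis and charges are IAO charges, at B3LYP-D3(BJ)/def2-SVP. The saddle point has a C3-C9 bond order of 0.40 at the transition state and an S6-C5 bond order of 0.47. The vinyl unit on sulfur shows a C8-S6 bond order of 1.41 and a C3-C8 bond order of 1.50. The propargyl unit shows a C5-C7 bond order of 1.46 and a C7-C9 bond order of 2.30. C3-C9 has covered 40% of the way to its product bond order, and S6-C5 has covered 51% of the way to its product bond order. The two forming and breaking bonds have made 46% of their change in bond order on average, alongside a synchronicity of 0.89 at the transition state. The blind forecast that the transition state would be central holds: the saddle point is central.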